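`C[C:8]#[CH:7].C1CC1[S:1][OH:9]>>C/[CH:8]=[CH:7]/[S@:1](C1CC1)=[O:9]`

`C[C:8]#[CH:7].FC(F)(F)c1cccc([S:1][OH:9])c1>>C/[CH:8]=[CH:7]/[S@:1](c1cccc(C(F)(F)F)c1)=[O:9]`

The pair shown is made of two reactions of a single class: each time, from left to right as drawn, a syn addition of a sulfenic acid to an alkyne over five centres, giving the vinyl sulfoxide.

Both reactions have the same alkyne on the left-hand side, `[CH:7]#[C:8]C`: C7 is its terminal carbon and carries one hydrogen, C8 is its inner carbon and carries the methyl group, and C8-C7 is drawn as a triple bond. Beside the alkyne stands a sulfenic acid, in which S1 is bonded to O9 and O9 carries H9. In the cyclopropyl member this acid is `[OH:9][S:1]C1CC1`, and in the 3-(trifluoromethyl)phenyl member it is `[OH:9][S:1]c1cccc(C(F)(F)F)c1`. The right-hand side of each reaction is a single molecule, `C/[CH:8]=[CH:7]/[S@@:1](=[O:9])C1CC1` in the cyclopropyl member and `C/[CH:8]=[CH:7]/[S@@:1](=[O:9])c1cccc(C(F)(F)F)c1` in the 3-(trifluoromethyl)phenyl member. Two bonds are new there, C8-H9 and C7-S1, and one is gone, O9-H9. C8-C7 is drawn there as a double bond, and the sulfur-oxygen bond, single on the left-hand side, is drawn as a double bond too. The one group that differs between the members is bonded directly to S1, an atom whose bonds change, on both sides of each reaction. In the cyclopropyl member this group is a three-membered carbon ring, attached through one ring carbon. In the 3-(trifluoromethyl)phenyl member it is a six-membered benzene ring, also attached through one ring carbon. The trifluoromethyl group on that ring stands meta to the attachment, three ring carbons away from S1.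

Reactants and products keep the structures optimised at B3LYP-D3(BJ)/def2-SVP, at whichever level their energy is computed; reaction energies are ranked with their signs, the more negative being the lower, and not ranked at 1.0 kcal/mol or less apart; either member's reaction energy is a difference between the separate, relaxed molecules of the two sides: right-hand side less left-hand side; what is compared throughout is the electronic reaction energy in the gas phase. The cyclopropyl member's reaction energy at B3LYP/def2-SVP amounts to -20.4 kcal/mol, the 3-(trifluoromethyl)phenyl member's to -16.9 kcal/mol; the two differ by 3.5 kcal/mol, with the cyclopropyl member the lower. Taken at B3LYP-D3(BJ)/def2-SVP, the reaction energy is -26.3 kcal/mol in the cyclopropyl member's case and -22.7 kcal/mol in the 3-(trifluoromethyl)phenyl member's; the two differ by 3.6 kcal/mol, with the cyclopropyl member the lower. Subtracting the cyclopropyl member's reaction energy from the 3-(trifluoromethyl)phenyl member's gives the energy of a formal exchange: the 3-(trifluoromethyl)phenyl member's reaction forwards, the cyclopropyl member's backwards. As the level changes, the cyclopropyl member's reaction energy shifts by -5.9 kcal/mol, the 3-(trifluoromethyl)phenyl member's by -5.8 kcal/mol; that takes the difference from +3.5 kcal/mol to +3.6 kcal/mol: a change of 0.1 kcal/mol. From 200 reactions of this class 279 pairs were formed and counted: the median shift of a reaction energy is 6.6 kcal/mol in size, the median change of a difference 0.4 kcal/mol; eight in ten differences change by 0.9 kcal/mol or less; 184 pairs can be ranked at B3LYP/def2-SVP, and at B3LYP-D3(BJ)/def2-SVP the ranking is unchanged in 170, reversed in none and lost, as too close, in 14; the pairs counted for the class include this pair. Given a further pair from this class, take the difference as it stands at B3LYP/def2-SVP and use that value at B3LYP-D3(BJ)/def2-SVP: eight pairs out of ten stay within 0.9 kcal/mol; the lower member stays the lower in 170 of 184 pairs that can be ranked; a difference changes by 0.4 kcal/mol in the median, a reaction energy on its own shifts by 6.6 kcal/mol: at least twice as much; agreement between the two settings is counted; the accuracy of either level is a separate matter. This pair: a change of 0.1 kcal/mol in the difference, within the 0.9 kcal/mol that covers eight pairs in ten; the ranking is the same both times: the cyclopropyl member lies lower at B3LYP/def2-SVP and at B3LYP-D3(BJ)/def2-SVP.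

How often such an estimate holds was counted on some computed cases of the class; for further cases it may hold less often.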